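Which bonds change in this step? Look at `CN(C)C[C@@H]1CCOc2ccc(Cl)cc2[C:4]1=[O:5].[MnH:1]<-1<-2(<-[C-]#[O+])(<-[P:8](CC[NH:7]2CC[P:3]1(C)C)(C)C)<-[C-]#[O+]>>CN(C)C[C@@H]1CCOc2ccc(Cl)cc2[C@@H:4]1[O-:5].[Mn+:1]<-1<-2(<-[NH:7](CC[P:8]1(C)C)CC[P:3]2(C)C)(<-[C-]#[O+])<-[C-]#[O+]`. By the drawing, C4-H1 forms while Mn1-H1 breaks. As drawn, the step is a hydride transfer from manganese to a carbonyl carbon, which gives an ion pair. What sits on the metal? In the starting complex Mn1 holds two carbon monoxide ligands and an amine pincer with two dimethylphosphino arms. Mn1 also holds H1 directly, and H7 sits on N7, the amine at the centre of the pincer. In the other molecule, C4 is the ketone carbon, doubly bonded to O5. Its ring is fused to a chlorinated benzene ring and contains an ether oxygen, and the carbon next to C4 carries a dimethylaminomethyl group. At the start the two drawn molecules make up one complex. A neural network potential named OrbMol v2 provided the energies and coordinates. All three points were calculated with paired spins, as a singlet.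

The forecaster saw the structures, the type of step, the method and a remark on the start, but no number. The forecaster reasoned that the two carbon monoxide ligands weakened the donor strength of H1, yet it judged that the electron-rich phosphino arms and the amine donor N7 pushed enough density back to keep H1 quite hydridic. It also reasoned that the small methyl groups on the phosphorus atoms left the ketone easy access. It took H7 as the key helper, expecting a hydrogen bond to O5 as charge built there and a weakly bound pair already at the outset. It reasoned that in the gas phase only electrostatics and H7 held the developing cation and alkoxide together, which made the step feel more uphill and put the saddle point somewhat late. It expected only a modest penalty for the lost conjugation of the aryl ketone, with the chloro substituent and the ring oxygen pulling in opposite directions and the side chain adding bulk at the alpha carbon. It judged that the tertiary amine might weakly help the approach without changing the picture. From all this it settled on a moderate barrier, with H1 roughly midway at the saddle point and slightly nearer the metal in relative terms.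

OrbMol v2 was fitted to ωB97M-V/def2-TZVPD; a small network taught at that level on similar steps corrected the electronic energies. The electronic energies include no zero-point energy, while a hydrogen moves in this step. Energies are gas-phase electronic energy, counted from the starting form. The computation gives a barrier of 5.6 kcal/mol. The start is one located arrangement of the partners, in one conformer, which need not be the lowest. The forecast of 15.0 kcal/mol for the barrier turned out 9.4 kcal/mol too high. And where does the step finish? The end lies at -0.4 kcal/mol against the start, which counts as level.

What does the top look like? C4-H1 is 1.67 Å at the top. The forecast of 1.52 Å for C4-H1 in the transition structure was 0.15 Å too short. At the top Mn1-H1 stands at 1.73 Å. On Mn1-H1 at the saddle point the forecaster offered 1.78 Å, which is 0.05 Å too long. O5···H7 is 2.02 Å at the top, and N7-H7 reads 1.02 Å at the top. O5-C4 comes to 1.25 Å at the top. The angle Mn1-H1-C4 is 142° at the top. No bond lengths are given for the start and the end, as too few were checked. The step ends at an ion pair, in which O5 is held by H7 on N7, and at the end H1 still bridges to Mn1, though the drawing shows no bond. The other steps of the cycle were not computed.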